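Start with what is drawn. The diene `[CH2:2]=[CH:8][C:6](=[CH2:1])F` is a four-carbon chain whose two methylene ends are C1 and C2; the inner carbon C6, next to C1, bears the fluorine, and the other inner carbon C8 bears only hydrogen. The partner `O=C1[CH:5]=[CH:7]C(=O)N1` is a five-membered imide ring, and each of its alkene carbons C5 and C7 sits directly beside a carbonyl group. In the product `O=C1NC(=O)[C@@H:7]2[CH2:1][C:6](F)=[CH:8][CH2:2][C@H:5]12` a new bond C2-C5 forms and a new bond C1-C7 forms, so a six-membered carbon ring is fused to the imide. C2-C8 drops to a single bond, C6-C1 drops to a single bond, C5-C7 drops to a single bond, and C8-C6 rises to a double bond that keeps the fluorine. At the saddle point the reacting atoms form a ring of six, in the exo shape.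

The forecaster reasoned that the two carbonyl groups make the imide alkene a willing partner. It thought that fluorine pulls and pushes electrons at once, so the diene should be neither helped nor hurt by it. The forecaster expected the exo shape to cost a little extra. For the energy released, it reasoned that trading two pi bonds for two sigma bonds in a six-membered ring should pay off heavily, and that fluorine on the new alkene should add a small bonus.

Before any energy, the convention: what follows is electronic energy at ωB97M-V/def2-TZVP on geometries from B3LYP-D3(BJ)/def2-SVP in the gas phase wherever nothing else is named, with each barrier counted from the separated molecules. For this saddle point the calculation finds a barrier of 16.3 kcal/mol in electronic energy above the separated molecules at ωB97M-V/def2-TZVP//B3LYP-D3(BJ)/def2-SVP in the gas phase. The blind forecast of 15.5 kcal/mol for the barrier in electronic energy above the separated molecules at ωB97M-V/def2-TZVP//B3LYP-D3(BJ)/def2-SVP in the gas phase was 0.8 kcal/mol too low, which counts as a hit. On the energy of the whole step, the blind forecast of -41.0 kcal/mol for the reaction energy in electronic energy between the separate, relaxed molecules of the two sides at ωB97M-V/def2-TZVP//B3LYP-D3(BJ)/def2-SVP in the gas phase was 6.3 kcal/mol too high.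

That is one way to quote the climb. Zero-point energy is the vibrational energy that a molecule keeps even in its lowest state. With it included, the same saddle point stands at a barrier of 17.8 kcal/mol in electronic energy with zero-point energy above the separated molecules at ωB97M-V/def2-TZVP//B3LYP-D3(BJ)/def2-SVP in the gas phase. Next comes a barrier of 17.1 kcal/mol in enthalpy above the separated molecules at ωB97M-V/def2-TZVP//B3LYP-D3(BJ)/def2-SVP in the gas phase. The free energy is another matter: going from electronic energy to free energy (harmonic, 1 atm) at B3LYP-D3(BJ)/def2-SVP in the gas phase raises the barrier, counted from the separated molecules, by 14.1 kcal/mol. Treating the low modes differently yields a barrier of 30.8 kcal/mol in free energy (low modes after Grimme, 1 atm) above the separated molecules at ωB97M-V/def2-TZVP//B3LYP-D3(BJ)/def2-SVP in the gas phase. With the other standard state one has a barrier of 28.5 kcal/mol in free energy (harmonic, 1 M) above the separated molecules at ωB97M-V/def2-TZVP//B3LYP-D3(BJ)/def2-SVP in the gas phase.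

Now the method, with the structures kept as they are: on the geometries optimised at B3LYP-D3(BJ)/def2-SVP, the saddle point's and those of the minima on both sides, the barrier in electronic energy above the separated molecules in the gas phase comes to 10.0 kcal/mol at B3LYP-D3(BJ)/def2-SVP, 13.7 kcal/mol at M06-2X/6-311+G(d,p), 12.5 kcal/mol at M06-2X/6-31G(d), 15.3 kcal/mol at ωB97X-D/6-311+G(d,p) and 16.3 kcal/mol at ωB97M-V/def2-TZVP. Against the geometry's own method, going from B3LYP-D3(BJ)/def2-SVP to ωB97X-D/6-311+G(d,p)//B3LYP-D3(BJ)/def2-SVP, in electronic energy in the gas phase, raises the barrier, counted from the separated molecules, by 5.3 kcal/mol. Solvent models come at the end. For the nonpolar one, going from the gas phase to the SMD (solvation model based on density) continuum model of toluene at B3LYP-D3(BJ)/def2-SVP, in electronic energy, moves the barrier, counted from the separated molecules, by 0.2 kcal/mol, which counts as about the same. For the polar one, going from the gas phase to the SMD (solvation model based on density) continuum model of acetonitrile at B3LYP-D3(BJ)/def2-SVP, in electronic energy, moves the barrier, counted from the separated molecules, by 0.5 kcal/mol, which counts as about the same.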